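The forecaster had before it only the drawn structures, the list of bonds that change, and the level and medium of the calculation; no number of the calculation was available to it. The reaction is `N[CH:1](C[C:4](O)=[O:9])[OH:3]>>N[C:1](C[CH:4](O)[OH:9])=[O:3]`. In the reactant `N[CH:1]([OH:3])C[C:4](=[O:9])O`, C1 bears an amino group, the hydroxyl oxygen O3 with H3, and the hydrogen H1. A methylene group separates C1 from C4, the carbon of the acid group, whose doubly bonded oxygen is O9. In the product `N[C:1](=[O:3])C[CH:4](O)[OH:9]`, the former H1 stands on C4 and the former H3 on O9. Two bonds to hydrogen form, C4-H1 and O9-H3, and two break, C1-H1 and O3-H3. C1-O3 rises to a double bond, and C4-O9 drops to a single bond. The six reacting atoms make up a ring at the saddle point.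

The forecaster pictured H1 as a hydride and H3 as a proton, both handed over in one step inside that ring. It reasoned that the amino group on C1 would make the hydride willing to leave. The forecaster thought that the acid carbon would be a reluctant taker of hydride, and that this reluctance should keep the barrier up. The forecaster judged the two sides to be roughly balanced in energy, so it expected a transition state of central character. The hydride was expected to sit between its two carbons with a long, partial bond to C4. The forecaster argued that a proton between two oxygens would run on more readily than the hydride, so the new bond from H3 to O9 should already be short.

The geometry comes first. At the saddle point the calculation gives lengths of 1.49 Å for C4-H1 and 1.59 Å for O9-H3 and 1.69 Å for C1-H1 and 1.03 Å for O3-H3 at the transition state. For the electronic side of the same picture, the bond orders are of Wiberg's kind, in the IAO basis and the charges are IAO charges, at B3LYP-D3(BJ)/def2-SVP on the data set's geometries. On the hydride, the calculation gives a C4-H1 bond order of 0.44 at the transition state and a C1-H1 bond order of 0.31. On the proton, it gives an O9-H3 bond order of 0.19 and an O3-H3 bond order of 0.66. Set against one another, at the transition state, C4-H1 is further along than O9-H3, and at the transition state, C1-H1 is further along than O3-H3. Averaged over the ring, the four forming and breaking bonds have made 39% of their change in bond order on average at the transition state. The transferred hydrogens carry a charge of -0.12 e on H1 and a charge of 0.35 e on H3.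

The energies need their convention: barriers are counted from the reactant as the data set optimised it on its own; unless something else is named they are given in electronic energy, in the gas phase, at B3LYP-D3/TZVP. The energies are the RGD1 data set's own, at B3LYP-D3/TZVP; the set assigned the saddle point to this reaction with a trained classifier and reports no path followed from it at a DFT level; bond orders and charges are ours, at B3LYP-D3(BJ)/def2-SVP on the data set's geometries. For the forward step the calculation gives a barrier of 58.3 kcal/mol in electronic energy at B3LYP-D3/TZVP in the gas phase (above the reactant as the data set optimised it on its own). Between the two sides it gives a reaction energy of -4.3 kcal/mol in electronic energy at B3LYP-D3/TZVP in the gas phase (between the molecules of the two sides, each as the data set optimised it on its own). For the back reaction it gives a 62.7 kcal/mol reverse barrier in electronic energy at B3LYP-D3/TZVP in the gas phase (above the product as the data set optimised it on its own).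

The verdicts can now be taken item by item. On the height of the step, the blind forecast of 36.0 kcal/mol for the barrier in electronic energy at B3LYP-D3/TZVP in the gas phase (above the reactant as the data set optimised it on its own) came out 22.3 kcal/mol too low. On the character of the saddle point, the blind forecast that the transition state would be central does not hold: the saddle point is early. On the new bond to carbon, the blind forecast of 1.38 Å for C4-H1 at the transition state came out 0.11 Å too short, which counts as a hit. On the new bond to oxygen, the forecast of 1.15 Å for O9-H3 came out 0.44 Å too short.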